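The methoxy member: `CO[C:5]1=[CH:9][CH:7]=[CH:3][C@@H:2]1[SiH3:8]>>CO[C@@:5]1([SiH3:8])[CH:9]=[CH:7][CH:3]=[CH:2]1`

The 4-fluorophenyl member: `Fc1ccc([C:5]2=[CH:9][CH:7]=[CH:3][C@@H:2]2[SiH3:8])cc1>>Fc1ccc([C@@:5]2([SiH3:8])[CH:9]=[CH:7][CH:3]=[CH:2]2)cc1`

Read from left to right, both reactions drawn here are of one class: each is a [1,5]-sigmatropic shift of a silyl group around a cyclopentadiene ring.

One thing differs between the two structures: the group on C5, a methoxy group in the methoxy member and a 4-fluorophenyl group in the 4-fluorophenyl member. The rest of the drawing is shared. Each reactant is a cyclopentadiene, a five-membered carbon ring running C5, C9, C7, C3, C2 and back to C5, drawn with double bonds at C5-C9 and C7-C3. C2 is the one saturated ring carbon; it carries a hydrogen and the silyl group, whose silicon is Si8. In both members Si8-C2 breaks and Si8-C5 forms in the same step. In the ring, C5-C9 drops to a single bond and so does C7-C3, while C2-C3 rises to a double bond and so does C9-C7. The varied group sits directly on a reacting atom: C5 takes on the new bond to silicon, and it is the ring neighbour of C2. The methoxy member joins C5 through oxygen. The 4-fluorophenyl member joins it through a benzene ring carbon, with the fluorine para to that carbon. Each product is again a cyclopentadiene, now with C5 as the saturated ring carbon, bearing the silyl group and the varied group, and with C2 as a doubly bonded ring carbon that keeps its hydrogen.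

No structure is optimised anew for either level: the geometries are those of B3LYP-D3(BJ)/def2-SVP; the two barriers have one kind of zero: the reactant at its lowest located minimum; no lower barrier is named where the two lie within 1.0 kcal/mol; all barriers here are electronic energies in the gas phase.

The methoxy member's barrier stands at 20.9 kcal/mol and the 4-fluorophenyl member's at 17.1 kcal/mol at B3LYP-D3(BJ)/def2-SVP; the 4-fluorophenyl member's is the lower by 3.8 kcal/mol.

At ωB97M-V/def2-TZVP the barrier is 19.3 kcal/mol for the methoxy member and 14.5 kcal/mol for the 4-fluorophenyl member: the 4-fluorophenyl member has the lower one, by 4.8 kcal/mol.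

Between B3LYP-D3(BJ)/def2-SVP and ωB97M-V/def2-TZVP the two barriers move by -1.6 kcal/mol (the methoxy member) and -2.6 kcal/mol (the 4-fluorophenyl member); the 4-fluorophenyl member's barrier less the methoxy member's makes a gap of -3.8 kcal/mol before the change and of -4.8 kcal/mol after, a move of 1.0 kcal/mol.

Over 132 counted pairs, made of 107 reactions of this class, by size, the median move is 1.8 kcal/mol for a barrier and 0.6 kcal/mol for a gap, and eight gaps of ten move by 1.0 kcal/mol or less; the order that is called at B3LYP-D3(BJ)/def2-SVP, in 98 pairs, stands at ωB97M-V/def2-TZVP in 96, is turned round in none and is too close to call in 2; this pair is one of those counted.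

Turning to a further pair of the class, the gap at ωB97M-V/def2-TZVP is usually found within 1.0 kcal/mol of the gap at B3LYP-D3(BJ)/def2-SVP; against a gap's 0.6 kcal/mol, a barrier's own median move is 1.8 kcal/mol: twice as much or more; these numbers are on the change of level alone, not on how true either level is.

Worked on this pair: a move of 1.0 kcal/mol, within the 1.0 kcal/mol that eight of ten keep; the 4-fluorophenyl member has the lower barrier at B3LYP-D3(BJ)/def2-SVP and at ωB97M-V/def2-TZVP alike: the order holds.

How often such an estimate holds was counted on some computed cases of the class; for further cases it may hold less often.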